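The question is how high the barrier of the step `CC(C)(C)[NH2+:7][BH3-:5].O=[C:3]=[O:1]>>CC(C)(C)[NH:7][BH2:5].O=[CH:3][OH:1]` lies and what its transition state looks like.

The forecaster reasoned from the structures, the changing bonds, the level and the medium alone, and it reasoned with no number of the calculation in hand. The step drawn here, read from left to right, is a transfer of two hydrogens from an amine borane to carbon dioxide. Partner A is `[BH3-:5][NH2+:7]C(C)(C)C`, which bears B5, H7, H5 and N7, and partner B is `O=[C:3]=[O:1]`, which bears O1 and C3. On the left of the drawing, N7 carries the tert-butyl group and H7, and B5 carries H5. N7 bears the formal positive charge and B5 the formal negative one. On the right, both of these atoms are neutral, the former H5 stands on C3 and the former H7 stands on O1. H5-C3 and H7-O1 form, while B5-H5 and H7-N7 break, and C3-O1 drops to a single bond.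

The forecaster reasoned that carbon dioxide would be a poor acceptor for H5 because its bending would be costly. It reasoned that no solvent would stabilise the negative charge developing on O1. The forecaster reasoned that the electron-releasing tert-butyl group would ease the departure of H5 from B5, but it argued that the same group would make H7 less acidic. The forecaster inferred its barrier above the complex from these considerations. The forecaster pictured B5-H5 as stretched from its resting length and H5-C3 as still long. It judged H5-C3 to be partly formed and B5-H5 to be partly broken, and it pictured carbon dioxide as only partly bent. The forecaster concluded that the transition state would be central.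

Now to the calculation, one question at a time. What is the shape of the path? The path runs in one stage.

Which lengths does H5 pass through on its way between the two heavy atoms? On the boron side, the path holds B5-H5 at 1.22 Å at the reactant end of the path and then B5-H5 at 1.54 Å at the transition state. The forecast of 1.38 Å for B5-H5 is 0.16 Å shorter than the calculated value. On the carbon side, the path holds H5-C3 at 1.12 Å at the product end of the path and H5-C3 at 1.24 Å at the transition state. The forecast of 1.45 Å for H5-C3 is 0.21 Å longer than the calculated value. The other travelling hydrogen, H7, has H7-N7 at 1.25 Å and H7-O1 at 1.25 Å.

How high is the climb to this structure? Unless something else is named, an energy here is an electronic energy at ωB97M-V/def2-TZVP on geometries from B3LYP-D3(BJ)/def2-SVP in the gas phase, and a barrier is counted from the complex of the two partners. The barrier in electronic energy above the complex of the two partners in the gas phase, always with the saddle point and the minima on both sides as optimised at B3LYP-D3(BJ)/def2-SVP, comes to 21.6 kcal/mol at B3LYP-D3(BJ)/def2-SVP, 25.0 kcal/mol at B3LYP/6-31G(d), 23.5 kcal/mol at B3LYP-D3(BJ)/def2-TZVP, 21.2 kcal/mol at PBE0-D3(BJ)/def2-TZVP and 26.7 kcal/mol at ωB97M-V/def2-TZVP. The blind forecast of 27.0 kcal/mol for the barrier in electronic energy above the complex of the two partners at ωB97M-V/def2-TZVP//B3LYP-D3(BJ)/def2-SVP in the gas phase lies 0.3 kcal/mol over the calculated value and counts as a hit. Across the whole step, the calculation gives a 4.7 kcal/mol reaction energy in electronic energy between the minima at the two ends of the path at ωB97M-V/def2-TZVP//B3LYP-D3(BJ)/def2-SVP in the gas phase.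

Which pairing of frontier orbitals has the narrow gap? The gap from the HOMO of partner A to the LUMO of partner B at B3LYP-D3(BJ)/def2-SVP, 8.0 eV, is smaller than the gap from the HOMO of partner B to the LUMO of partner A at B3LYP-D3(BJ)/def2-SVP, 10.6 eV.

Where does the charge go on the way up? By bond order is meant the Wiberg bond order in the IAO basis, by charge the IAO charge, at B3LYP-D3(BJ)/def2-SVP. Partner A has given up 0.39 e of charge at the transition state, and partner B has taken up 0.39 e of charge at the transition state. On the atoms that exchange H5, B5 has a charge of -0.37 e on B5 at the reactant end of the path and then a charge of -0.09 e on B5 at the transition state. In the same way, C3 has a charge of 0.70 e on C3 at the reactant end of the path and then a charge of 0.50 e on C3 at the transition state.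

What remains is the look of the transition state. The two bonds at H5 show an H5-C3 bond order of 0.60 and a B5-H5 bond order of 0.32. The two bonds at H7 show an H7-O1 bond order of 0.40 and an H7-N7 bond order of 0.47. H5-C3 stands at 68% of its change in bond order, and H7-N7 stands at 49% of its change in bond order. On average the four forming and breaking bonds stand at 58% of their change in bond order, and the structure has a synchronicity of 0.89 at the transition state. The blind forecast that the transition state would be central holds: this is a central transition state.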